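`C[Si](C)(C)C[C:7]1=[CH:4][C@H:3](C)[N:8]=[N:1][CH2:2]1`

Start with what hangs on the ring. C3 carries a methyl group and is bonded to N8. C2 is a bare methylene bonded to N1. The other neighbour of C2 is C7, which carries the trimethylsilylmethyl group. C7 is double-bonded to C4, and C4 links back to C3. N1 and N8 are joined by a double bond. The ring as drawn has six atoms. The reaction as drawn is `C[Si](C)(C)C[C:7]1=[CH:4][C@H:3](C)[N:8]=[N:1][CH2:2]1>>C[Si](C)(C)C[C:7](/[CH:4]=[CH:3]\C)=[CH2:2].[N:1]#[N:8]`. As drawn, from left to right, this step is a retro-Diels-Alder loss of dinitrogen from a 3,6-dihydropyridazine to a diene.

In this drawing C3-N8 and C2-N1 break. C3-C4 and C7-C2 rise to double bonds, C4-C7 drops to a single bond, and N1-N8 rises to a triple bond.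

The forecaster reasoned that forming dinitrogen and a conjugated diene would release a lot of energy, so the transition state should come early. To the forecaster the methyl group on C3 was the one real difference between the two ends. It expected C2-N1 to stretch first, with C3-N8 following in the same event. That difference should stay mild, so the path should pass a single transition state and run in one stage. The forecaster reasoned that the ring double bond would already be placed to become conjugated, and it guessed a barrier on that footing.

Now the calculation. From here on, barriers are counted from the minimum at the reactant end of the path; unless something else is named they are given in electronic energy, in the gas phase, at B3LYP-D3(BJ)/def2-SVP. For the bonds, by bond order is meant the Wiberg bond order in the IAO basis, by charge the IAO charge.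

Where on the path does the transition state lie? The transition state comes at 32% of the stretch of the path in which the bonds change. The blind forecast that the transition state would be early does not hold: judged by how far the bond changes have come, the transition state is central. Look at C3-N8 and C2-N1 there: 32% into the stretch of the path in which the bonds change, the electronic energy at B3LYP-D3(BJ)/def2-SVP in the gas phase stands at 12.7 kcal/mol above the minimum at the reactant end of the path; C3-N8 is 1.84 Å long (bond order 0.56), C2-N1 is 1.88 Å long (0.56).

How high is that climb? The calculation gives a 12.7 kcal/mol barrier in electronic energy above the minimum at the reactant end of the path at B3LYP-D3(BJ)/def2-SVP in the gas phase. Beside it stands a 16.8 kcal/mol barrier in electronic energy above the minimum at the reactant end of the path at ωB97M-V/def2-TZVP//B3LYP-D3(BJ)/def2-SVP in the gas phase. The blind forecast of 31.0 kcal/mol for the barrier in electronic energy above the minimum at the reactant end of the path at B3LYP-D3(BJ)/def2-SVP in the gas phase was 18.3 kcal/mol too high.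

Do C2-N1 and C3-N8 change together or one after the other? C2-N1 reaches half of its change at 37% of the stretch of the path in which the bonds change, and C3-N8 reaches half of its change at 38% of that stretch. C2-N1 and C3-N8 are about equally far along at the transition state. The blind forecast that C2-N1 would change before C3-N8 along the path stays open: the calculation does not settle it. As for the shape of the path, the forecast that the path would run in one stage holds: along the path the bonds change in one stage.

Then, for C3-N8 and C2-N1, 100% into the stretch of the path in which the bonds change, the electronic energy at B3LYP-D3(BJ)/def2-SVP in the gas phase stands at 18.6 kcal/mol below the minimum at the reactant end of the path; C3-N8 is 2.51 Å long (bond order 0.05), C2-N1 is 2.52 Å long (0.06).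

The point at 100% of that stretch is not the path's end: its energy stands 12.1 kcal/mol above the minimum at the product end of the path. The calculation finds a reaction energy of -30.7 kcal/mol in electronic energy between the minima at the two ends of the path at B3LYP-D3(BJ)/def2-SVP in the gas phase.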